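Start with what sits on the reacting atoms in `CCC[C:9]1([S@:7](C)=[O:2])CCC[CH2:1]1>>CCC[C:9]1=[CH:1]CCC1.C[S:7][OH:2]`. The reactant holds a five-membered carbon ring. C9 carries a propyl chain and the sulfur S7, and S7 bears a methyl group and O2. C1 stands next to C9 in that ring and carries H1. You can read the changes straight from the drawing: the H1-O2 bond forms, H1-C1 and C9-S7 break, S7-O2 drops to a single bond, and C1-C9 rises to a double bond.

The step drawn here, read from left to right, is a sulfoxide syn elimination.

What should such a step cost? The forecaster reasoned that the fully substituted C9 would weaken the carbon-sulfur bond. It thought the ring would bring H1 and O2 close at low cost. The forecaster expected a barrier slightly under that of an open-chain secondary sulfoxide. And where should the step end? It reasoned that the gain in H1-O2 and C1-C9 should roughly repay the loss of H1-C1 and C9-S7. The forecaster expected relief at C9 to tip the reaction energy slightly negative.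

For what follows, energies are given in electronic energy at ωB97M-V/def2-TZVP//B3LYP-D3(BJ)/def2-SVP in the gas phase and a barrier is counted from the reactant at its lowest located minimum, unless something else is named. The calculation arrives at a barrier of 33.5 kcal/mol at ωB97M-V/def2-TZVP//B3LYP-D3(BJ)/def2-SVP in the gas phase, in electronic energy, above the reactant at its lowest located minimum. The blind forecast of 26.0 kcal/mol for the barrier in electronic energy above the reactant at its lowest located minimum at ωB97M-V/def2-TZVP//B3LYP-D3(BJ)/def2-SVP in the gas phase lies 7.5 kcal/mol under the calculated value.

Is that the only barrier you can quote? Go through the kinds of energy. Next in line stands a barrier of 29.5 kcal/mol at ωB97M-V/def2-TZVP//B3LYP-D3(BJ)/def2-SVP in the gas phase, in electronic energy with zero-point energy, above the reactant at its lowest located minimum. Enthalpy brings a barrier of 29.6 kcal/mol at ωB97M-V/def2-TZVP//B3LYP-D3(BJ)/def2-SVP in the gas phase, in enthalpy, above the reactant at its lowest located minimum.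

The free energy of activation is the gap in free energy between the saddle point and the reactant. You get a barrier of 29.2 kcal/mol at ωB97M-V/def2-TZVP//B3LYP-D3(BJ)/def2-SVP in the gas phase, in free energy (harmonic, 1 atm), above the reactant at its lowest located minimum. Change the standard state and you have a barrier of 29.2 kcal/mol at ωB97M-V/def2-TZVP//B3LYP-D3(BJ)/def2-SVP in the gas phase, in free energy (harmonic, 1 M), above the reactant at its lowest located minimum. Now treat the low modes another way, and you find a barrier of 29.1 kcal/mol at ωB97M-V/def2-TZVP//B3LYP-D3(BJ)/def2-SVP in the gas phase, in free energy (low modes after Grimme, 1 atm), above the reactant at its lowest located minimum. Its partner in the other standard state is a barrier of 29.1 kcal/mol at ωB97M-V/def2-TZVP//B3LYP-D3(BJ)/def2-SVP in the gas phase, in free energy (low modes after Grimme, 1 M), above the reactant at its lowest located minimum.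

What happens if you keep the structures and change the method? Level after level on the same structures (the saddle point and the minima on both sides, from B3LYP-D3(BJ)/def2-SVP), the barrier in electronic energy above the reactant at its lowest located minimum in the gas phase reads 20.9 kcal/mol at B3LYP-D3(BJ)/def2-SVP, 28.0 kcal/mol at M06-2X/6-311+G(d,p), 32.4 kcal/mol at M06-2X/def2-TZVP, 29.2 kcal/mol at PBE0-D3(BJ)/def2-TZVP and 33.5 kcal/mol at ωB97M-V/def2-TZVP. Now compare each with the geometry's own level. Going from B3LYP-D3(BJ)/def2-SVP to M06-2X/6-311+G(d,p)//B3LYP-D3(BJ)/def2-SVP, in electronic energy in the gas phase, raises the barrier, counted from the reactant at its lowest located minimum, by 7.1 kcal/mol. Next, going from B3LYP-D3(BJ)/def2-SVP to M06-2X/def2-TZVP//B3LYP-D3(BJ)/def2-SVP, in electronic energy in the gas phase, raises the barrier, counted from the reactant at its lowest located minimum, by 11.5 kcal/mol. Then, going from B3LYP-D3(BJ)/def2-SVP to PBE0-D3(BJ)/def2-TZVP//B3LYP-D3(BJ)/def2-SVP, in electronic energy in the gas phase, raises the barrier, counted from the reactant at its lowest located minimum, by 8.3 kcal/mol.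

Continuum solvent comes last. Going from the gas phase to a conductor-like polarizable continuum model of acetonitrile at B3LYP-D3(BJ)/def2-SVP, in electronic energy, raises the barrier, counted from the reactant at its lowest located minimum, by 2.1 kcal/mol. Similarly, going from the gas phase to the SMD (solvation model based on density) continuum model of acetonitrile at B3LYP-D3(BJ)/def2-SVP, in electronic energy, raises the barrier, counted from the reactant at its lowest located minimum, by 1.3 kcal/mol. Going from the gas phase to a conductor-like polarizable continuum model of toluene at B3LYP-D3(BJ)/def2-SVP, in electronic energy, raises the barrier, counted from the reactant at its lowest located minimum, by 1.1 kcal/mol. Finally, going from the gas phase to the SMD (solvation model based on density) continuum model of toluene at B3LYP-D3(BJ)/def2-SVP, in electronic energy, moves the barrier, counted from the reactant at its lowest located minimum, by 0.3 kcal/mol: the two values count as about the same.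

Where does the step lead? The products show a 15.4 kcal/mol reaction energy at ωB97M-V/def2-TZVP//B3LYP-D3(BJ)/def2-SVP in the gas phase, in electronic energy, between the separate, relaxed molecules of the two sides. The blind forecast of -3.0 kcal/mol for the reaction energy in electronic energy between the separate, relaxed molecules of the two sides at ωB97M-V/def2-TZVP//B3LYP-D3(BJ)/def2-SVP in the gas phase lies 18.4 kcal/mol under the calculated value. The path has an 8.9 kcal/mol reaction energy at ωB97M-V/def2-TZVP//B3LYP-D3(BJ)/def2-SVP in the gas phase, in electronic energy, between the minima at the two ends of the path. It also has a -0.8 kcal/mol reaction energy at B3LYP-D3(BJ)/def2-SVP in the gas phase, in electronic energy, between the minima at the two ends of the path.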